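`Fc1cccc([N+:4]([BH3-:1])=[CH2:6])c1`

Two bonds, H1-C6 to make and B1-H1 to break, stand in this drawing: `Fc1cccc([N+:4]([BH3-:1])=[CH2:6])c1>>Fc1cccc([N:4]([BH2:1])[CH3:6])c1`.

What do the structures show at each end? On the left, boron B1 carries three hydrogens and a formal negative charge, nitrogen N4 carries a formal positive charge, and C6 is a methylene end doubly bonded to N4. On the right, the former H1 is bonded to C6, which now carries three hydrogens, and B1 keeps two. Neither B1 nor N4 has a formal charge there, and C6-N4 drops to a single bond. The fluorinated benzene ring on N4 is drawn alike on both sides.

The step drawn here, read from left to right, is a hydride shift from boron to carbon in the Lewis adduct of a borane and an imine. The step starts from the Lewis adduct of the borane and the imine, and the B-N bond stays; the saddle point and the path are computed here for that adduct alone, in the gas phase.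

Where do the geometries come from? The saddle point and the minima on both sides were optimised at B3LYP-D3(BJ)/def2-SVP in gas phase, and each further level named below is a single point on those geometries.

Three questions stay open. What does each further level do to the barrier of this one saddle point? How high is that barrier at each level? And what value does the reaction energy take at each level?

Now the shifts. Unless something else is named, an energy here is an electronic energy at B3LYP-D3(BJ)/def2-SVP in the gas phase and a barrier is counted from the reactant at its lowest located minimum. Three levels come up front, and the two after them share one name and differ in basis set. At the head of the series, going from B3LYP-D3(BJ)/def2-SVP to B3LYP/6-31G(d)//B3LYP-D3(BJ)/def2-SVP, in electronic energy in the gas phase, moves the barrier, counted from the reactant at its lowest located minimum, by 0.2 kcal/mol: the two values count as about the same (this shift includes the effect of dropping the dispersion correction). Second in the series, going from B3LYP-D3(BJ)/def2-SVP to B3LYP-D3(BJ)/def2-TZVP//B3LYP-D3(BJ)/def2-SVP, in electronic energy in the gas phase, moves the barrier, counted from the reactant at its lowest located minimum, by 0.4 kcal/mol: the two values count as about the same. Third, going from B3LYP-D3(BJ)/def2-SVP to M06-2X/6-311+G(d,p)//B3LYP-D3(BJ)/def2-SVP, in electronic energy in the gas phase, moves the barrier, counted from the reactant at its lowest located minimum, by 0.1 kcal/mol: the two values count as about the same. Of the pair that remains, going from B3LYP-D3(BJ)/def2-SVP to PBE0-D3(BJ)/def2-SVP//B3LYP-D3(BJ)/def2-SVP, in electronic energy in the gas phase, lowers the barrier, counted from the reactant at its lowest located minimum, by 1.8 kcal/mol. For its partner, going from B3LYP-D3(BJ)/def2-SVP to PBE0-D3(BJ)/def2-TZVP//B3LYP-D3(BJ)/def2-SVP, in electronic energy in the gas phase, lowers the barrier, counted from the reactant at its lowest located minimum, by 1.7 kcal/mol.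

With the shifts told, the barriers themselves come next, beginning from the level of the geometry and running through the series in the same order. With the saddle point and the minima on both sides kept as optimised at B3LYP-D3(BJ)/def2-SVP, the barrier in electronic energy above the reactant at its lowest located minimum in the gas phase comes to 26.2 kcal/mol at B3LYP-D3(BJ)/def2-SVP, 26.4 kcal/mol at B3LYP/6-31G(d), 26.6 kcal/mol at B3LYP-D3(BJ)/def2-TZVP, 26.3 kcal/mol at M06-2X/6-311+G(d,p), 24.4 kcal/mol at PBE0-D3(BJ)/def2-SVP and 24.5 kcal/mol at PBE0-D3(BJ)/def2-TZVP.

Now the two ends of the step, taken in the same order of levels. The adduct and the product stand apart by a -32.8 kcal/mol reaction energy between the reactant and the product, each at its lowest located minimum, in electronic energy at B3LYP-D3(BJ)/def2-SVP in the gas phase. The first single point on those geometries gives a -32.3 kcal/mol reaction energy between the reactant and the product, each at its lowest located minimum, in electronic energy at B3LYP/6-31G(d)//B3LYP-D3(BJ)/def2-SVP in the gas phase. The second gives a -31.4 kcal/mol reaction energy between the reactant and the product, each at its lowest located minimum, in electronic energy at B3LYP-D3(BJ)/def2-TZVP//B3LYP-D3(BJ)/def2-SVP in the gas phase. The third comes to a -35.1 kcal/mol reaction energy between the reactant and the product, each at its lowest located minimum, in electronic energy at M06-2X/6-311+G(d,p)//B3LYP-D3(BJ)/def2-SVP in the gas phase. The pair that shares one name closes the series, and its opening member gives a -33.9 kcal/mol reaction energy between the reactant and the product, each at its lowest located minimum, in electronic energy at PBE0-D3(BJ)/def2-SVP//B3LYP-D3(BJ)/def2-SVP in the gas phase. Its partner gives a -32.6 kcal/mol reaction energy between the reactant and the product, each at its lowest located minimum, in electronic energy at PBE0-D3(BJ)/def2-TZVP//B3LYP-D3(BJ)/def2-SVP in the gas phase.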